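`CO[C@@H:9]1[C:4](=O)[CH:1]=[C:5]1Oc1ccccc1>>CO/[CH:9]=[C:5](/Oc1ccccc1)[CH:1]=[C:4]=O`

`CO[C@@H:9]1[C:4](=O)[CH:1]=[C:5]1O[Si](C)(C)C>>CO/[CH:9]=[C:5](/O[Si](C)(C)C)[CH:1]=[C:4]=O`

Read from left to right, both reactions drawn here are of one class: each is an electrocyclic ring opening of a cyclobutenone to a vinylketene.

The single change between the two structures is the group on C5: a phenoxy group in the phenoxy member, a trimethylsiloxy group in the trimethylsiloxy member. In both, an oxygen atom joins that group to the ring; this oxygen carries a phenyl ring in the phenoxy member and a silicon atom with three methyl groups in the trimethylsiloxy member. Each reactant is a cyclobutenone, a ring of four carbon atoms. The ring runs through C1, C4, C9 and C5 in that order. C4 is the carbonyl carbon, C1 bears one hydrogen and is double-bonded to C5, and C9 is a stereocentre with a methoxy group and one hydrogen. In both members C4-C9 breaks and the ring opens. C4-C1 rises to a double bond, C1-C5 drops to a single bond, and C5-C9 rises to a double bond. The varied group sits on C5, an atom at neither end of C4-C9 but bonded directly to C9, and it stays on C5. Each product is an open-chain vinylketene, with the methoxy group on C9 at one end of the chain and the ketene unit of C1, C4 and the carbonyl oxygen at the other.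

Electronic energy and the gas phase apply to every barrier here; no lower barrier is named where the two lie within 1.0 kcal/mol; the energies at both levels rest on the geometries optimised at B3LYP-D3(BJ)/def2-SVP; for either member a barrier is the height above the reactant at its lowest located minimum.

At M06-2X/def2-TZVP, the phenoxy member has a barrier of 32.3 kcal/mol and the trimethylsiloxy member one of 37.5 kcal/mol: the phenoxy member has the lower barrier, by 5.2 kcal/mol.

At ωB97M-V/def2-TZVP the calculation gives 33.3 kcal/mol for the phenoxy member and 38.7 kcal/mol for the trimethylsiloxy member; the phenoxy member's is the lower by 5.4 kcal/mol.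

The phenoxy member's barrier moves by +1.0 kcal/mol from M06-2X/def2-TZVP to ωB97M-V/def2-TZVP, the trimethylsiloxy member's by +1.2 kcal/mol; the gap between the two, counted as the trimethylsiloxy member's barrier less the phenoxy member's, changes from +5.2 kcal/mol to +5.4 kcal/mol, by 0.2 kcal/mol.

Across 350 counted pairs of 307 reactions in this class, the same change of level moves a barrier by 0.8 kcal/mol in the median and a pair's gap by 0.2 kcal/mol, sizes without sign; eight of ten gaps move by 0.4 kcal/mol or less; counted over the 223 pairs whose gap is called at M06-2X/def2-TZVP: the same order at ωB97M-V/def2-TZVP in 205, the other order in none, too close to call in 18; the count takes in this pair too.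

With a further pair of the class in view, the gap at M06-2X/def2-TZVP carries over to ωB97M-V/def2-TZVP as it is, within 0.4 kcal/mol in eight cases of ten; against a gap's 0.2 kcal/mol, a barrier's own median move is 0.8 kcal/mol: twice as much or more; the 0.4 kcal/mol comes from the spread of the gaps' moves and says nothing of the error of either level.

Worked on this pair: a move of 0.2 kcal/mol, within the allowance of 0.4 kcal/mol; the order of the two holds, with the phenoxy member the lower at M06-2X/def2-TZVP as at ωB97M-V/def2-TZVP.

How often such an estimate holds was counted on some computed cases of the class; for further cases it may hold less often.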